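In `CC[C:7]#[N+:1][CH-:3]/[C:8](C)=[N:6]/C1CC1>>CC[c:7]1[n:1][cH:3][c:8](C)[n:6]1C1CC1`, an ethyl group sits on C7 and a cyclopropyl group sits on N6, the two atoms that the new bond joins. C7 is drawn with a triple bond to N1, which carries the formal positive charge. Next along the chain stands C3, a carbon with one hydrogen and the formal negative charge. C3 is attached to C8, which bears a methyl group and is drawn with a double bond to N6. C7-N6 is the one bond drawn as forming, and the drawing shows none breaking. Reading across the arrow, C7-N1 drops to a double bond, C8-N6 drops to a single bond and C3-C8 rises to a double bond. The product holds a five-membered ring with two nitrogen atoms, beside the three-membered ring of the cyclopropyl group.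

As drawn, from left to right, this step is a ring closure of a C-imidoyl nitrile ylide to an imidazole.

Two questions stay open. How high is the barrier on the way from the open chain to the ring? And how far does that figure move when the saddle point stays as it is and only the method for the energy changes?

A barrier has to be defined before it can be quoted. The level is ωB97M-V/def2-TZVP//B3LYP-D3(BJ)/def2-SVP in the gas phase, the energies are given in electronic energy and a barrier is counted from the reactant at its lowest located minimum, unless something else is named. For the closing step, the computed path has a 0.7 kcal/mol barrier in electronic energy above the reactant at its lowest located minimum at ωB97M-V/def2-TZVP//B3LYP-D3(BJ)/def2-SVP in the gas phase.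

That figure is one of several for one saddle point, and the barrier in electronic energy above the reactant at its lowest located minimum in the gas phase, always with the saddle point and the minima on both sides as optimised at B3LYP-D3(BJ)/def2-SVP, comes to 1.2 kcal/mol at B3LYP-D3(BJ)/def2-SVP, 2.5 kcal/mol at B3LYP/6-31G(d), 0.9 kcal/mol at B3LYP-D3(BJ)/6-31G(d), 1.5 kcal/mol at PBE0-D3(BJ)/def2-TZVP and 0.7 kcal/mol at ωB97M-V/def2-TZVP. The geometries themselves were optimised with one of these methods, and each of the other values can be set against it. For the first pair, from B3LYP-D3(BJ)/def2-SVP to B3LYP/6-31G(d)//B3LYP-D3(BJ)/def2-SVP the barrier, counted from the reactant at its lowest located minimum, rises by 1.3 kcal/mol; both barriers are in electronic energy in the gas phase. In the second comparison, from B3LYP-D3(BJ)/def2-SVP to B3LYP-D3(BJ)/6-31G(d)//B3LYP-D3(BJ)/def2-SVP the barrier, counted from the reactant at its lowest located minimum, moves by 0.3 kcal/mol: the two values count as about the same; both barriers are in electronic energy in the gas phase. For the third pair, from B3LYP-D3(BJ)/def2-SVP to PBE0-D3(BJ)/def2-TZVP//B3LYP-D3(BJ)/def2-SVP the barrier, counted from the reactant at its lowest located minimum, moves by 0.3 kcal/mol: the two values count as about the same; both barriers are in electronic energy in the gas phase.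

What remains is where the step leads, from the open chain to the ring. The calculation finds a -57.5 kcal/mol reaction energy in electronic energy between the minima at the two ends of the path at B3LYP-D3(BJ)/def2-SVP in the gas phase. The same step shows a -64.8 kcal/mol reaction energy in electronic energy between the minima at the two ends of the path at ωB97M-V/def2-TZVP//B3LYP-D3(BJ)/def2-SVP in the gas phase.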